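`[H]/N=[CH:1]/[N:6](C)[C:3](O)=[O:5]`

Four atoms make up the ring in which the bonds change at the saddle point: C1, N6, C3 and O5. In the reactant `[H]/N=[CH:1]/[N:6](C)[C:3](O)=[O:5]` the formimidoyl carbon C1 is attached to N6, the nitrogen that also carries a methyl group and the carboxyl carbon C3. The carbonyl oxygen O5 is double-bonded to C3 and has no bond to C1. In the product `[H]/N=[CH:1]/[O:5]/[C:3](O)=[N:6]/C` the same carbon C1 is attached to O5, and N6 keeps only its methyl group and C3.

The drawn structures fix the bookkeeping. C1-O5 forms. N6-C1 breaks. N6-C3 rises to a double bond. C3-O5 drops to a single bond. The imine group on C1 and the hydroxyl group on C3 are drawn alike on both sides of the arrow. The step is thus a shift of the formimidoyl group from nitrogen to oxygen across the carbon C3, written in full as `[H]/N=[CH:1]/[N:6](C)[C:3](O)=[O:5]>>[H]/N=[CH:1]/[O:5]/[C:3](O)=[N:6]/C`.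

The saddle point and the minima on both sides of it were optimised at one level, and every other level enters as a single-point energy on those structures. Two questions are open. How high is the climb at the level of the optimisation? How much does that number move when the level changes?

For all energies that come next, the level is B3LYP-D3(BJ)/def2-SVP in the gas phase and the energies are given in electronic energy, unless something else is named; a barrier is counted from the minimum at the reactant end of the path. The optimisation's own level yields a barrier in electronic energy above the minimum at the reactant end of the path at B3LYP-D3(BJ)/def2-SVP in the gas phase that comes to 62.9 kcal/mol. The two end points are separated by a 27.7 kcal/mol reaction energy in electronic energy between the minima at the two ends of the path at B3LYP-D3(BJ)/def2-SVP in the gas phase.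

The next level taken on the same structures leads to a barrier in electronic energy above the minimum at the reactant end of the path at M06-2X/def2-TZVP//B3LYP-D3(BJ)/def2-SVP in the gas phase that comes to 62.9 kcal/mol. Set against the starting value, in electronic energy in the gas phase, the change from B3LYP-D3(BJ)/def2-SVP to M06-2X/def2-TZVP//B3LYP-D3(BJ)/def2-SVP moves the barrier, counted from the minimum at the reactant end of the path, by 0.0 kcal/mol, which counts as about the same. For the two minima this level returns a 24.9 kcal/mol reaction energy in electronic energy between the minima at the two ends of the path at M06-2X/def2-TZVP//B3LYP-D3(BJ)/def2-SVP in the gas phase.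

The third level assigns the step a barrier in electronic energy above the minimum at the reactant end of the path at ωB97M-V/def2-TZVP//B3LYP-D3(BJ)/def2-SVP in the gas phase that comes to 61.2 kcal/mol. Between the end points it finds a 25.6 kcal/mol reaction energy in electronic energy between the minima at the two ends of the path at ωB97M-V/def2-TZVP//B3LYP-D3(BJ)/def2-SVP in the gas phase. As for the shift, in electronic energy in the gas phase, the change from B3LYP-D3(BJ)/def2-SVP to ωB97M-V/def2-TZVP//B3LYP-D3(BJ)/def2-SVP lowers the barrier, counted from the minimum at the reactant end of the path, by 1.7 kcal/mol.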